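As drawn, `O=CC1C[CH:3]1[C:8](=O)[OH:1]>>O=CC1C[CH2:3]1.O=[C:8]=[O:1]` starts from a cyclopropane that carries a carboxylic acid group on C3 and a formyl group on the neighbouring ring carbon. What is called its class here: steps of two public data sets, computed anew, whose bonds form, break and change in order between the same elements and in the same pattern as this one's. The three-membered ring of the reactant holds three carbons: C3, which bears one hydrogen and the acid carbon C8; a methylene carbon; and the carbon that bears the formyl group. C8 holds a doubly bonded oxygen and the hydroxyl oxygen O1, and O1 carries the hydrogen H1. Along the chain through O1 and C8, H1 lies three bonds from C3. One molecule enters the step, and two leave it. No bond of the formyl group or of the methylene carbon changes, and the doubly bonded oxygen stays on C8. Two bonds break, O1-H1 and C3-C8. The bond C3-C8 joins the ring to the acid group, and C3-H1 forms at that same ring carbon, so the hydrogen passes from the oxygen of the acid group to the ring. C8-O1 rises to a double bond. At the saddle point the reacting atoms C3, C8, O1 and H1 form a ring of four atoms. The products are carbon dioxide, `O=[C:8]=[O:1]`, in which C8 bears two doubly bonded oxygens, and cyclopropanecarbaldehyde, `O=CC1C[CH2:3]1`, in which C3 bears two hydrogens. The geometries come from B3LYP-D3(BJ)/def2-SVP; the barriers, electronic energies in the gas phase, count from the minimum at the reactant end of the path. This step's barrier is 69.9 kcal/mol at M06-2X/def2-TZVP and 69.4 kcal/mol at ωB97M-V/def2-TZVP: it moves by -0.5 kcal/mol. Over 194 steps of the class, computed alike, that change has a median of -0.3 kcal/mol; its middle eight tenths run from -1.2 kcal/mol to 0.0 kcal/mol: this step lies inside that span. Between M06-2X/def2-TZVP and ωB97M-V/def2-TZVP the class's median move is small, -0.3 kcal/mol: on a next step of this class computed alike it is the allowance that counts: 0.9 kcal/mol around the barrier at M06-2X/def2-TZVP with the median added, as in eight of ten or more of these steps. For this step the sum is 69.6 kcal/mol and the barrier at ωB97M-V/def2-TZVP 69.4 kcal/mol: 0.2 kcal/mol apart, within the allowance; taken as it is, the barrier at M06-2X/def2-TZVP misses that at ωB97M-V/def2-TZVP by 0.5 kcal/mol; this step is itself among the 194 steps counted.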